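Note for later. The forecaster saw the structures, the bonds that change, the level, the medium and what was asked. It saw no number of the calculation.

The reaction as drawn: `O=[C:8]([O-:7])[C@@H]1CC(=Nc2ccc(cc2S1)Cl)c1ccc(cc1C)F.C[CH2:5][Br:2]>>c1c2N=C(c3ccc(F)cc3C)C[C@H](Sc2cc(Cl)c1)[C:8](=O)[O:7][CH2:5]C.[Br-:2]`

What happens here is a substitution of halide by a carboxylate.

Reading the structures: the substrate holds a seven-membered ring with a sulfur and a nitrogen in it. A benzene ring bearing chlorine is fused to that ring, and a second benzene ring, with fluorine and a methyl group, hangs on the ring carbon that is doubly bonded to the nitrogen. C8 is the carboxylate carbon, bonded to the ring carbon next to sulfur, and O7 is one of its two oxygens. C5 is the methylene carbon of the bromoethane and bears Br2. O7-C5 forms and C5-Br2 breaks, which gives the ester group and bromide.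

The forecaster pictured O7 attacking C5 from the side opposite Br2. It reasoned that the saddle point should lie near the isolated molecules in electronic terms. It expected the methyl group on C5 to raise that barrier a little. It thought the carboxylate charge would be spread over two oxygens, and it thought the nearby sulfur would weaken the nucleophile a little. The large ring system should offer some stabilization of the charged transition state. The forecaster argued that joining two species into one would cost free energy through lost translational and rotational entropy. It concluded that this cost, put on top of the electronic barrier, should give the free energy barrier. The forecaster judged the transition state to be somewhat early. It expected C5-Br2 to stretch clearly even so. It expected O7-C5 to stay well above a normal single bond.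

Now the calculation.

OrbMol v2 (a neural network potential) provided the energies and geometries.

For the energies, gas-phase free energy (298 K, 1 atm, low modes treated after Grimme) is meant, counted from the separated molecules, except where stated.

For this step the calculation yields a barrier of 16.9 kcal/mol. The path was followed from a single starting conformer.

The blind forecast of 14.0 kcal/mol for the barrier came out 2.9 kcal/mol too low.

On to the bonds. Here charges and Wiberg bond orders were computed with GFN2-xTB.

The saddle point carries O7-C5 with a bond order of 0.30 at the saddle, C5-Br2 with a bond order of 0.53 and C8-O7 with a bond order of 1.43.

As for the two partners, the substrate has given up charge at the saddle point, and the bromoethane has taken up charge at the transition state.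

Lengths now, for the bond that breaks: the calculation returns C5-Br2 measuring 1.98 Å at the path's reactant end and C5-Br2 measuring 2.49 Å at the saddle point.

The guess of 2.33 Å for C5-Br2 was 0.16 Å too short.

For the bond that forms, the optimised structures have an O7-C5 separation of 1.47 Å at the product end of the path and O7-C5 measuring 2.04 Å in the transition state.

The guess of 2.02 Å for O7-C5 lay 0.02 Å too short. The potential approximates ωB97M-V/def2-TZVPD.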